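How high is the barrier of this shift, when one saddle point can be quoted as several numbers?

Look first at the drawing: `COC(OC)/[CH:9]=[CH:2]/[CH2:1][B:4]1OCCO1>>COC(OC)[C@@H:9]([CH:2]=[CH2:1])[B:4]1OCCO1`. On the left, B4 is bonded to the methylene carbon C1, C2 is double-bonded to C9, and C9 bears the carbon with the two methoxy groups. The ring on the boron has five members: boron, two oxygens and two carbons. On the right, B4 is bonded to C9, which still bears the carbon with the two methoxy groups. The bond B4-C9 forms and the bond B4-C1 breaks. C1-C2 rises to a double bond and C2-C9 drops to a single bond. The step drawn here, read from left to right, is a 1,3-borotropic shift of an allylboron compound.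

The forecaster reasoned that the oxygen lone pairs donated into the empty boron orbital. It reasoned that this weakened the contact of boron with the alkene. It expected a barrier raised by these oxygens, compared with a boron bearing only carbon substituents. For the two ends, the forecaster judged that the reactant benefited from its internal disubstituted double bond. It expected a cost from the terminal double bond of the product. It concluded that the step should end uphill.

Now to the calculation. Unless something else is named, barriers are counted from the reactant at its lowest located minimum and given in electronic energy, in the gas phase, at ωB97M-V/def2-TZVP//B3LYP-D3(BJ)/def2-SVP. For this saddle point the calculation gives a barrier of 39.2 kcal/mol above the reactant at its lowest located minimum, in electronic energy at ωB97M-V/def2-TZVP//B3LYP-D3(BJ)/def2-SVP in the gas phase. The blind forecast of 30.0 kcal/mol for the barrier in electronic energy above the reactant at its lowest located minimum at ωB97M-V/def2-TZVP//B3LYP-D3(BJ)/def2-SVP in the gas phase came out 9.2 kcal/mol too low.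

Next come the other kinds of energy, taken one at a time. Zero-point energy brings a barrier of 38.3 kcal/mol above the reactant at its lowest located minimum, in electronic energy with zero-point energy at ωB97M-V/def2-TZVP//B3LYP-D3(BJ)/def2-SVP in the gas phase. Enthalpy brings a barrier of 37.6 kcal/mol above the reactant at its lowest located minimum, in enthalpy at ωB97M-V/def2-TZVP//B3LYP-D3(BJ)/def2-SVP in the gas phase. Free energy brings a barrier of 41.3 kcal/mol above the reactant at its lowest located minimum, in free energy (harmonic, 1 atm) at ωB97M-V/def2-TZVP//B3LYP-D3(BJ)/def2-SVP in the gas phase.

Low modes after Grimme means that each vibration's entropy lies between that of a harmonic oscillator and that of a free rotor, the softer vibration standing closer to the rotor, while zero-point energy and enthalpy stay harmonic. That treatment yields a barrier of 39.8 kcal/mol above the reactant at its lowest located minimum, in free energy (low modes after Grimme, 1 atm) at ωB97M-V/def2-TZVP//B3LYP-D3(BJ)/def2-SVP in the gas phase. The standard state comes last, with a barrier of 41.3 kcal/mol above the reactant at its lowest located minimum, in free energy (harmonic, 1 M) at ωB97M-V/def2-TZVP//B3LYP-D3(BJ)/def2-SVP in the gas phase. Its partner with the treated low modes is a barrier of 39.8 kcal/mol above the reactant at its lowest located minimum, in free energy (low modes after Grimme, 1 M) at ωB97M-V/def2-TZVP//B3LYP-D3(BJ)/def2-SVP in the gas phase.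

Now keep the geometries and vary the level. With the saddle point and the minima on both sides kept as optimised at B3LYP-D3(BJ)/def2-SVP, the barrier in electronic energy above the reactant at its lowest located minimum in the gas phase comes to 40.2 kcal/mol at B3LYP-D3(BJ)/def2-SVP, 41.4 kcal/mol at B3LYP-D3(BJ)/6-31G(d), 37.6 kcal/mol at M06-2X/def2-TZVP, 37.7 kcal/mol at ωB97X-D/def2-SVP and 39.2 kcal/mol at ωB97M-V/def2-TZVP. Set against the geometry's own level, from B3LYP-D3(BJ)/def2-SVP to B3LYP-D3(BJ)/6-31G(d)//B3LYP-D3(BJ)/def2-SVP the barrier, counted from the reactant at its lowest located minimum, rises by 1.2 kcal/mol; both barriers are in electronic energy in the gas phase. The next comparison runs the same way: from B3LYP-D3(BJ)/def2-SVP to M06-2X/def2-TZVP//B3LYP-D3(BJ)/def2-SVP the barrier, counted from the reactant at its lowest located minimum, falls by 2.6 kcal/mol; both barriers are in electronic energy in the gas phase. The last one reads alike: from B3LYP-D3(BJ)/def2-SVP to ωB97X-D/def2-SVP//B3LYP-D3(BJ)/def2-SVP the barrier, counted from the reactant at its lowest located minimum, falls by 2.5 kcal/mol; both barriers are in electronic energy in the gas phase.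

Where does the step lead? The path ends with a reaction energy that comes to -0.6 kcal/mol between the minima at the two ends of the path, in electronic energy at ωB97M-V/def2-TZVP//B3LYP-D3(BJ)/def2-SVP in the gas phase. The geometry's level gives a reaction energy that comes to -0.7 kcal/mol between the minima at the two ends of the path, in electronic energy at B3LYP-D3(BJ)/def2-SVP in the gas phase. The separate minima give a reaction energy that comes to -0.6 kcal/mol between the reactant and the product, each at its lowest located minimum, in electronic energy at ωB97M-V/def2-TZVP//B3LYP-D3(BJ)/def2-SVP in the gas phase. The blind forecast of 2.5 kcal/mol for the reaction energy in electronic energy between the reactant and the product, each at its lowest located minimum at ωB97M-V/def2-TZVP//B3LYP-D3(BJ)/def2-SVP in the gas phase came out 3.1 kcal/mol too high.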